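`CC(C)(C(F)(F)F)[C:3]#[CH:2].C[BH:9]C`

The bonds to name in this step are C2-B9, C3-H9 and B9-H9, and all three are read from the reaction as drawn: `CC(C)(C(F)(F)F)[C:3]#[CH:2].C[BH:9]C>>CC(C)(C(F)(F)F)/[CH:3]=[CH:2]/[B:9](C)C`. The step drawn here, read from left to right, is a hydroboration of an alkyne by a free monomeric borane, boron and hydrogen adding to one side over four centres. One molecule on the left, `[CH:2]#[C:3]C(C)(C)C(F)(F)F`, is a terminal alkyne: C2 is the end carbon of the triple bond and carries a hydrogen of its own, and C3 is the inner carbon. C3 is bonded to a carbon that bears two methyl groups and a trifluoromethyl group. Its partner, `C[BH:9]C`, is dimethylborane, in which the boron atom B9 holds two methyl groups and the single hydrogen H9. The right side has one molecule, `C[B:9](C)/[CH:2]=[CH:3]/C(C)(C)C(F)(F)F`, an alkenylborane. C2-B9 and C3-H9 are new bonds there, and B9-H9 is gone: H9 passes from B9 to C3, and B9 is bonded to the end carbon C2. The link between C2 and C3 is drawn triple on the left and double on the right. In the product, C2 carries B9 and its own hydrogen, and C3 carries the former H9 and the carbon with the trifluoromethyl group. Across the double bond, the drawing sets B9 trans to that carbon.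

By reaction energy is meant the difference between the separate, relaxed molecules of the two sides; electronic energies in the gas phase are used throughout; both levels are run on one set of geometries, from B3LYP-D3(BJ)/def2-SVP. The reaction energy of this step is -55.7 kcal/mol at B3LYP-D3(BJ)/def2-SVP, -51.1 kcal/mol at B3LYP-D3(BJ)/def2-TZVP; that is a shift of +4.6 kcal/mol. Among the 104 steps counted for this class, the shift has its median at +4.4 kcal/mol; +4.0 kcal/mol to +5.3 kcal/mol holds eight of ten; this step is among those counted and lies inside that span. Given a further step of the class, add 4.4 kcal/mol to its reaction energy at B3LYP-D3(BJ)/def2-SVP to estimate the one at B3LYP-D3(BJ)/def2-TZVP, allowing 0.9 kcal/mol (how far the span above reaches from its median); it is the shift's spread that the margin measures: how near either level comes to the true value is another matter. On this step: -55.7 kcal/mol plus 4.4 kcal/mol gives -51.3 kcal/mol, where B3LYP-D3(BJ)/def2-TZVP gives -51.1 kcal/mol; the difference, 0.2 kcal/mol, is inside the margin.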